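The ring of atoms in which the bonds change has six members at the saddle point, and the labels of the reaction `CO/[CH:8]=[CH:3]/[CH:1]=[CH2:7].O=C[C:6](Cl)=[CH2:9]>>CO[C@@H:8]1[CH:3]=[CH:1][CH2:7][C@:6](Cl)(C=O)[CH2:9]1` trace it as C7, C1, C3, C8, C9 and C6. The step drawn here, read from left to right, is a Diels-Alder reaction. Two bonds form, C7-C6 and C8-C9. Within the ring, C7-C1 drops to a single bond, C3-C8 drops to a single bond, C6-C9 drops to a single bond, and C1-C3 rises to a double bond. The methoxy group stands on C8; the chlorine atom and the formyl group stand on C6. The transition state is endo, with the formyl group as the reference group, and s-cis.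

The saddle point and the minima on both sides were optimised at B3LYP-D3(BJ)/def2-SVP, and every other level named in this discussion is a single point on those structures. How high is the barrier for this step? What reaction energy stands beside it? And how far do these numbers differ from level to level?

Unless something else is named, barriers are counted from the separated molecules and given in electronic energy, in the gas phase, at B3LYP-D3(BJ)/def2-SVP. For the step as drawn, the calculation gives a 10.9 kcal/mol barrier in electronic energy above the separated molecules at B3LYP-D3(BJ)/def2-SVP in the gas phase. The whole reaction comes with a reaction energy of -40.5 kcal/mol in electronic energy between the separate, relaxed molecules of the two sides at B3LYP-D3(BJ)/def2-SVP in the gas phase.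

The first single point keeps the basis set of the optimisation and brings a 21.4 kcal/mol barrier in electronic energy above the separated molecules at B3LYP/def2-SVP//B3LYP-D3(BJ)/def2-SVP in the gas phase. Beside it stands a reaction energy of -31.7 kcal/mol in electronic energy between the separate, relaxed molecules of the two sides at B3LYP/def2-SVP//B3LYP-D3(BJ)/def2-SVP in the gas phase. From B3LYP-D3(BJ)/def2-SVP to B3LYP/def2-SVP//B3LYP-D3(BJ)/def2-SVP the barrier, counted from the separated molecules, rises by 10.5 kcal/mol; both barriers are in electronic energy in the gas phase.

Another functional on that basis set yields a 15.3 kcal/mol barrier in electronic energy above the separated molecules at ωB97X-D/def2-SVP//B3LYP-D3(BJ)/def2-SVP in the gas phase. The reaction then has a reaction energy of -46.9 kcal/mol in electronic energy between the separate, relaxed molecules of the two sides at ωB97X-D/def2-SVP//B3LYP-D3(BJ)/def2-SVP in the gas phase. From B3LYP-D3(BJ)/def2-SVP to ωB97X-D/def2-SVP//B3LYP-D3(BJ)/def2-SVP the barrier, counted from the separated molecules, rises by 4.4 kcal/mol; both barriers are in electronic energy in the gas phase.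

What becomes of these numbers when the functional stays and the basis set changes? The answer for the barrier is a 16.7 kcal/mol barrier in electronic energy above the separated molecules at ωB97X-D/6-311+G(d,p)//B3LYP-D3(BJ)/def2-SVP in the gas phase. For the reaction there is a reaction energy of -43.5 kcal/mol in electronic energy between the separate, relaxed molecules of the two sides at ωB97X-D/6-311+G(d,p)//B3LYP-D3(BJ)/def2-SVP in the gas phase. From B3LYP-D3(BJ)/def2-SVP to ωB97X-D/6-311+G(d,p)//B3LYP-D3(BJ)/def2-SVP the barrier, counted from the separated molecules, rises by 5.8 kcal/mol; both barriers are in electronic energy in the gas phase.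

And with another functional and another basis set at once? This single point brings an 11.6 kcal/mol barrier in electronic energy above the separated molecules at PBE0-D3(BJ)/def2-TZVP//B3LYP-D3(BJ)/def2-SVP in the gas phase. The reaction stands at a reaction energy of -43.8 kcal/mol in electronic energy between the separate, relaxed molecules of the two sides at PBE0-D3(BJ)/def2-TZVP//B3LYP-D3(BJ)/def2-SVP in the gas phase. From B3LYP-D3(BJ)/def2-SVP to PBE0-D3(BJ)/def2-TZVP//B3LYP-D3(BJ)/def2-SVP the barrier, counted from the separated molecules, moves by 0.7 kcal/mol: the two values count as about the same; both barriers are in electronic energy in the gas phase.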